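`C=C[CH:4]=[CH2:3].C1[CH:5]=[C:6]1[CH3:8]`

Bonds to make and break, H8-C4, C5-C3 and C8-H8, all by the labels of `C=C[CH:4]=[CH2:3].C1[CH:5]=[C:6]1[CH3:8]>>C=C[CH2:4][CH2:3][CH:5]1C[C:6]1=[CH2:8]`. This step is classed by the bonds that change in it: a carbon-carbon bond forms, a carbon-hydrogen bond forms, a carbon-hydrogen bond breaks, a carbon-carbon single bond becomes a double bond and two carbon-carbon double bonds become single bonds; the other members are steps that start from two molecules, taken from a public data set and computed anew, that share this pattern. The sorting looks at the changing bonds and at which of them share an atom, at nothing beyond in the molecules; the members hold up to 10 non-hydrogen atoms. One partner, `C=C[CH:4]=[CH2:3]`, is butadiene: an open chain of four carbons with two double bonds. Its reacting double bond is C4-C3, with C3 a terminal methylene and C4 a methine carrying the vinyl group. The other partner, `[CH3:8][C:6]1=[CH:5]C1`, is a three-membered carbon ring with a double bond in the ring, C6-C5. C5 bears one hydrogen, C6 bears the methyl carbon C8, and the third ring atom is an unlabelled methylene. H8 is one of the three hydrogens on C8. C8-H8 breaks and H8-C4 forms, which hands H8 from the methyl group to the methine of the diene. C5-C3 forms and joins the two molecules. C4-C3 drops to a single bond, C6-C5 drops to a single bond, and C8-C6 rises to a double bond. At the saddle point the reacting atoms form a ring of six atoms. New in the product `C=C[CH2:4][CH2:3][CH:5]1C[C:6]1=[CH2:8]`: a chain on ring carbon C5 through C3, a methylene C8 double-bonded to ring carbon C6, and the former H8 on C4, which now bears two hydrogens. The geometries come from B3LYP-D3(BJ)/def2-SVP; the barriers, electronic energies in the gas phase, count from the separated molecules. Between M06-2X/def2-TZVP and ωB97M-V/def2-TZVP this step's barrier moves by +1.5 kcal/mol: from 32.3 kcal/mol to 33.8 kcal/mol. That move has a median of +1.1 kcal/mol in its class (41 steps computed alike) and runs from +0.5 kcal/mol to +1.5 kcal/mol in eight of ten: this step lies at the upper edge of that span. For a next step of this class computed alike, add the class's median to its barrier at M06-2X/def2-TZVP and allow 0.6 kcal/mol either way for the barrier at ωB97M-V/def2-TZVP: of the steps counted, eight of ten or more bear that out. Taken as it is, this step's barrier at M06-2X/def2-TZVP misses the one at ωB97M-V/def2-TZVP by 1.5 kcal/mol; the class's median added gives a sum of 33.4 kcal/mol, 0.4 kcal/mol away: within the allowance. This step is one of the 41 steps counted.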